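Both members share one skeleton, drawn for the hydrogen member as `CC(C)(C)[C:1]12O[CH:9]1[CH:8]=[CH:6]2` and for the methyl member as `CC(C)(C)[C:1]12O[CH:9]1[C:8](C)=[CH:6]2`. A four-membered carbon ring, made of C1, C6, C8 and C9, is fused along C1-C9 to a three-membered ring that holds the oxygen atom. C1 bears a tert-butyl group in both members, and C6 and C9 each bear one hydrogen atom. The step is written for the hydrogen member as `CC(C)(C)[C:1]12O[CH:9]1[CH:8]=[CH:6]2>>CC(C)(C)[c:1]1o[cH:9][cH:8][cH:6]1`. The fusion bond C1-C9 breaks, and the oxygen atom stays bonded to C1 and to C9, so the two small rings open into one five-membered ring, the furan `CC(C)(C)c1ccco1` or `Cc1coc(C(C)(C)C)c1`.

The one change is the group on C8: a hydrogen atom in one member, a methyl group in the other. C8 is no end of the breaking bond. It stands next to C9, which is one end of it, and it is one end of the double bond C6-C8 of the reactant. In the drawings, C6-C8 drops to a single bond. C9-C8 rises to a double bond, and C1-C6 rises to a double bond as well. The new group thus sits on an atom whose two ring bonds both change their order.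

What does a methyl group at this position do to the barrier? How long is C1-C9 at the saddle point in each member, and how far has it changed? Where does the step end in energy?

For all energies, the level is ωB97M-V/def2-TZVP//B3LYP-D3(BJ)/def2-SVP in the gas phase and the energies are given in electronic energy, unless something else is named; a barrier is counted from the minimum at the reactant end of the path. According to the calculation, from the hydrogen member to the methyl member the barrier in electronic energy above the minimum at the reactant end of the path at ωB97M-V/def2-TZVP//B3LYP-D3(BJ)/def2-SVP in the gas phase goes down by 1.3 kcal/mol, from 42.2 kcal/mol to 40.9 kcal/mol.

The bond to ask about next is C1-C9, the only one that breaks. For what concerns its progress, the bond orders are of Wiberg's kind, in the IAO basis, at B3LYP-D3(BJ)/def2-SVP. Set side by side, the two members are about the same in the C1-C9 distance and the share of its change in bond order that C1-C9 has made, all at the transition state. As for the place of the saddle point on the path, the transition state is late in both members.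

The end of the step comes next: the reaction energy in electronic energy between the minima at the two ends of the path at ωB97M-V/def2-TZVP//B3LYP-D3(BJ)/def2-SVP in the gas phase for the hydrogen member, -64.8 kcal/mol, is lower than that for the methyl member, -62.0 kcal/mol.

The geometries have energies at their own level too. There the optimised structures yield a 41.5 kcal/mol barrier in electronic energy above the minimum at the reactant end of the path at B3LYP-D3(BJ)/def2-SVP in the gas phase for the hydrogen member. The corresponding value is a 40.6 kcal/mol barrier in electronic energy above the minimum at the reactant end of the path at B3LYP-D3(BJ)/def2-SVP in the gas phase for the methyl member.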